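Look at the groups on the reacting atoms in this drawing: `CC(C)(C)O[C:8](/[CH:5]=[N:1]/C)=[N+:4]=[N-:7]>>CC(C)(C)O[c:8]1[cH:5][n:1](C)[n:7][n:4]1`. The step drawn here, read from left to right, is a ring closure of an alpha-diazoimine to a 1,2,3-triazole. What sits where on the left? C8 carries the tert-butoxy group through its oxygen, and it also carries the diazo unit, with N4 bonded to C8 and N7 at the end of the chain. C8 is bonded to C5 as well. C5 bears one hydrogen and is double-bonded to N1, the imine nitrogen, and N1 carries a methyl group. As drawn, N4 bears a positive formal charge and N7 a negative one. What do you find on the right? The triazole is a ring of five atoms, three of them nitrogen and two of them carbon, and you can see that it bears no formal charge. Which bond is new? N1-N7 forms and closes the ring, which puts the methyl group on a ring nitrogen and the tert-butoxy group on a ring carbon. Which bonds are gone? None breaks in the drawing. Look instead at the bonds around C5 and C8: N1-C5 drops to a single bond, as does N4-C8, and C5-C8 gains double-bond character. The geometries come from B3LYP-D3(BJ)/def2-SVP and stay the same at both levels; a reaction energy is the difference between the reactant and the product, each at its lowest located minimum; all energies are electronic energies in the gas phase. This step's reaction energy reads -30.2 kcal/mol at B3LYP-D3(BJ)/def2-SVP and -26.9 kcal/mol at B3LYP-D3(BJ)/def2-TZVP: a shift of +3.3 kcal/mol. Over 92 counted steps of this class, the shift has a median of +2.3 kcal/mol, eight of ten from +1.9 kcal/mol to +2.8 kcal/mol; this step, one of those counted, lies over that span. With a further step of this class in hand, add 2.3 kcal/mol to the value at B3LYP-D3(BJ)/def2-SVP, and the result estimates its reaction energy at B3LYP-D3(BJ)/def2-TZVP, with a margin of 0.5 kcal/mol, as far as that span reaches from the median; the margin tells how well the one level can stand in for the other in this class, not how accurate either is. For this step the rule yields -30.2 kcal/mol plus 2.3 kcal/mol, that is -27.9 kcal/mol; at B3LYP-D3(BJ)/def2-TZVP the calculation gives -26.9 kcal/mol, a gap of 1.0 kcal/mol, outside the margin.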